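Which bonds have to be made and broken between the labelled atoms of `N#Cc1ccc(-c2ccc(-[c:3]3[n:1][s:7][c:4](=O)[o:9]3)o2)cc1>>N#Cc1ccc(-c2ccc([C:3]#[N+:1][S-:7])o2)cc1.O=[C:4]=[O:9]`?

The step drawn here, read from left to right, is a loss of carbon dioxide from a 1,3,4-oxathiazol-2-one to a nitrile sulfide.

C3-O9 and S7-C4 break. Both lie in the five-membered ring of `N#Cc1ccc(-c2ccc(-[c:3]3[n:1][s:7][c:4](=O)[o:9]3)o2)cc1`, which runs C3, N1, S7, C4, O9 and back to C3. No bond forms between atoms that were apart in the reactant. The other two changes lie in bonds that are already there: C3-N1 and C4-O9.

What does each ring atom bear in the reactant? C3 is joined to N1 and O9 in the ring, and outside it to a carbon of a furan ring. That furan carbon stands next to the furan oxygen. The other carbon next to this oxygen carries a benzene ring, and a cyano group stands para on the benzene ring. C4 is joined to S7 and O9 in the ring and carries a carbonyl oxygen outside it. N1 and S7 carry no substituent; each has its two ring neighbours and nothing else.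

What is drawn alike on the two sides? The furan ring, the benzene ring and the cyano group appear unchanged, and the nitrogen-sulfur bond stands on both sides.

What is new on the right? The five-membered ring is gone. In `N#Cc1ccc(-c2ccc([C:3]#[N+:1][S-:7])o2)cc1`, C3 bears the furan ring and a triple bond to N1. N1 carries a formal positive charge, and S7 carries a formal negative charge and is bonded to N1 alone. C4-O9 rises to a double bond, and C4 has double bonds to two oxygens in `O=C=O`.

Electronic energies in the gas phase, barriers from the reactant at its lowest located minimum; both levels on geometries from B3LYP-D3(BJ)/def2-SVP.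

The barrier of this step: 35.6 kcal/mol at B3LYP-D3(BJ)/def2-SVP; 35.5 kcal/mol at B3LYP-D3(BJ)/def2-TZVP; the move, -0.1 kcal/mol.

That move has a median of -0.6 kcal/mol in its class (97 steps computed alike) and runs from -0.8 kcal/mol to -0.3 kcal/mol in eight of ten: this step lies over the upper end of that span.

A next step of this class computed alike: its barrier at B3LYP-D3(BJ)/def2-SVP plus the class's median, give or take 0.3 kcal/mol, is what to expect at B3LYP-D3(BJ)/def2-TZVP: it held in eight of ten or more of these steps.

On this step itself 35.6 kcal/mol with the median added gives 35.0 kcal/mol, 0.5 kcal/mol from the 35.5 kcal/mol at B3LYP-D3(BJ)/def2-TZVP: outside that allowance. B3LYP-D3(BJ)/def2-TZVP puts this step's barrier too low: on the same geometries ωB97M-V/def2-TZVP gives 44.2 kcal/mol.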